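A four-membered ring: that is what the forecaster thought on seeing the two reactants. I write the structures down before I go on. The reactants are `[O:2]=[CH2:7]` and `C=[C:4](C)[O:8]N(C)C`. The product is `C=[C:4](C)[O:2][CH2:7][O:8]N(C)C`.

I read the changes off the drawings. C7-O8 forms. C4-O2 forms. C4-O8 breaks. C7-O2 is drawn double in the reactant and single in the product, so it drops to a single bond. The four reacting atoms O2, C7, O8 and C4 make the ring. The terminal carbon-carbon double bond stands in the reactant and in the product alike.

Now the forecast, retold. The forecaster reasoned that an exchange of bonds through so small a ring should be costly, since the orbital overlap would be poor. It thought the nitrogen lone pair would make O8 a fair nucleophile toward C7. It reasoned that the groups on C4 should let that carbon bear some positive charge. The forecaster judged formaldehyde to be the most willing carbonyl partner for such an exchange. The barrier it expected came from weighing these helps against the cost of the ring.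

On the energy balance, the forecaster reasoned that a carbonyl double bond and an enol carbon-oxygen bond would be traded for two carbon-oxygen single bonds. It expected this trade to leave the two sides close in energy, so the transition state should be central. Both forming bonds should then be partly made. The forecaster thought C7-O8 would be the shorter of the two, since O8 was thought to attack the more electrophilic carbon.

That is the forecast. I turn to the geometry of the saddle point. The calculation gives C7-O8 at 1.58 Å and C4-O2 at 1.99 Å and C4-O8 at 1.82 Å at the transition state. I set the two forming bonds side by side: C4-O2 at the transition state, 1.99 Å, is longer than C7-O8, 1.58 Å. I set the two bonds at C4 side by side: C4-O8 at the transition state, 1.82 Å, is shorter than C4-O2, 1.99 Å.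

Next I ask how much bonding each contact carries. A word on definitions: bond orders are Wiberg bond orders in the IAO basis and charges are IAO charges, at B3LYP-D3(BJ)/def2-SVP on the data set's geometries. The calculation gives a C7-O8 bond order of 0.69 at the transition state and a C4-O2 bond order of 0.35. For the breaking bond it gives a C4-O8 bond order of 0.50, and for the carbonyl bond a C7-O2 bond order of 1.27. On the shares of change: C7-O8 has made 70% of its change in bond order, and C4-O2 has made 35% of its change in bond order. For the breaking bond, C4-O8 has made 53% of its change in bond order. On the two forming bonds: at the transition state, C7-O8 is further along than C4-O2. Averaged over the ring, the three forming and breaking bonds have made 52% of their change in bond order on average at the transition state.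

The charges come next. The calculation puts a charge of -0.55 e on O2 and a charge of 0.28 e on C4. It puts a charge of 0.18 e on C7 and a charge of -0.25 e on O8.

Now I need energies. A convention for them: what follows is electronic energy at B3LYP-D3/TZVP in the gas phase wherever nothing else is named, with each barrier counted from the separate reactants, each as the data set optimised it on its own. The RGD1 data set reports no path followed from this saddle point at a DFT level; it assigned the saddle point to this reaction with a trained classifier; the energies, at B3LYP-D3/TZVP, are the set's own, and the bond orders and charges are ours, at B3LYP-D3(BJ)/def2-SVP on the set's geometries. The calculation gives a barrier in electronic energy at B3LYP-D3/TZVP in the gas phase (above the separate reactants, each as the data set optimised it on its own) that comes to 58.4 kcal/mol. For the balance of the two sides it gives a reaction energy of -14.7 kcal/mol in electronic energy at B3LYP-D3/TZVP in the gas phase (between the molecules of the two sides, each as the data set optimised it on its own). At this level the calculation makes the reaction more downhill than the forecast, which had the two sides close in energy. For the way back it gives a 73.1 kcal/mol reverse barrier in electronic energy at B3LYP-D3/TZVP in the gas phase (above the product as the data set optimised it on its own).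

I go through the items one at a time. On the look of the saddle point: the blind forecast that the transition state would be central holds: the transition state is central. On the bond at the enol carbon: the blind forecast of 1.95 Å for C4-O2 at the transition state is 0.04 Å shorter than the calculated value and counts as a hit. On the bond at the formaldehyde carbon: the forecast of 1.85 Å for C7-O8 is 0.27 Å longer than the calculated value. On the height of the barrier: the blind forecast of 36.0 kcal/mol for the barrier in electronic energy at B3LYP-D3/TZVP in the gas phase (above the separate reactants, each as the data set optimised it on its own) lies 22.4 kcal/mol under the calculated value.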